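Here is the problem as it is set. The reaction is `C(C[CH:8]=[O:7])[O:5][CH3:6]>>C1C[C@@H:8]([O:7][CH3:6])[O:5]1`: the open-chain reactant `[CH3:6][O:5]CC[CH:8]=[O:7]` gives the four-membered cyclic product `[CH3:6][O:7][C@@H:8]1CC[O:5]1`. You are asked how high the barrier is, and how long O5-C8, C6-O7 and C6-O5 are at the transition state. The convention is this: what follows is electronic energy with zero-point energy at ωB97X-D3/def2-TZVP in the gas phase wherever nothing else is named, with each barrier counted from the reactant as the data set optimised it. The energies at ωB97X-D3/def2-TZVP are those of the data set of Grambow, Pattanaik and Green; the set checked that the motion of the imaginary mode fits the bonds that change and reports no path followed down from the saddle point; bond orders, charges and any energy named at B3LYP-D3(BJ)/def2-SVP are ours, on the data set's geometries.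

Begin with the drawn structures. What is bonded to what? In the reactant O5 is an ether oxygen that carries the methyl carbon C6 and a chain of two methylene groups, and that chain carries the aldehyde carbon C8 with its oxygen O7. In the product O5 sits in a ring of four atoms with C8 and the two methylene carbons, and the methyl carbon C6 hangs on O7. So you can list the changes. O5-C8 forms. C6-O7 forms. C6-O5 breaks. C8-O7 drops to a single bond. Which atoms make up the reacting ring? O5, C6, O7 and C8, a ring of four atoms.

How high would you put the barrier from the structures alone? The forecaster reasoned that a methyl group handed between two oxygens would want them in a line around it. It reasoned that the closing ring would hold the two oxygens near each other, so that the angle at the methyl carbon should be badly bent. The forecaster judged the ether oxygen a weak nucleophile and the aldehyde oxygen a poor taker of a methyl group. It also expected no help for separated charge in the gas phase, and it guessed a very high barrier on that count.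

The calculation gives a barrier of 85.5 kcal/mol in electronic energy with zero-point energy at ωB97X-D3/def2-TZVP in the gas phase (above the reactant as the data set optimised it). On the height of the climb, the blind forecast of 58.0 kcal/mol for the barrier in electronic energy with zero-point energy at ωB97X-D3/def2-TZVP in the gas phase (above the reactant as the data set optimised it) came out 27.5 kcal/mol too low. For the balance of the two sides the calculation gives a reaction energy of 12.0 kcal/mol in electronic energy with zero-point energy at ωB97X-D3/def2-TZVP in the gas phase (between the two sides as the data set optimised them). For the way back it gives a reverse barrier of 73.5 kcal/mol in electronic energy with zero-point energy at ωB97X-D3/def2-TZVP in the gas phase (above the product as the data set optimised it).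

Now the geometry. Where would you put the methyl carbon? The forecaster expected it to sit roughly evenly between the two oxygens, and it guessed the new bond to O7 a touch longer than the breaking one. The forecaster reasoned that the aldehyde carbon is electrophilic, so it expected the ring-closing bond to be somewhat more advanced and a little shorter than the other two.

At the saddle point the calculation gives lengths of 1.52 Å for O5-C8 and 2.07 Å for C6-O7 and 1.99 Å for C6-O5 at the transition state. For the ring-closing bond, the forecast of 1.95 Å for O5-C8 came out 0.43 Å too long. For the methyl carbon's new bond, the forecast of 2.02 Å for C6-O7 came out 0.05 Å too short, which counts as a hit. For scale, the calculation gives an O5-C8 distance of 1.43 Å in the product as the data set optimised it and a C6-O7 distance of 1.41 Å.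

How far has each bond come? One word on the measure: charges are IAO charges and bond orders are Wiberg bond orders in the IAO basis, at B3LYP-D3(BJ)/def2-SVP on the data set's geometries. On the shares of change: O5-C8 stands at 80% of its change in bond order at the transition state, and C6-O7 stands at 44% of its change in bond order. For the breaking bond, C6-O5 stands at 57% of its change in bond order. Of the two forming bonds, O5-C8 is further along than C6-O7 at the transition state. And the carbonyl? The calculation gives a bond order of 1.25 for C8-O7 at the transition state. Where does the saddle point stand as a whole? On average the three forming and breaking bonds stand at 61% of their change in bond order, and the saddle point is late.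

The answer: a barrier of 85.5 kcal/mol in electronic energy with zero-point energy at ωB97X-D3/def2-TZVP in the gas phase (above the reactant as the data set optimised it); O5-C8 at 1.52 Å and C6-O7 at 2.07 Å and C6-O5 at 1.99 Å at the transition state.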